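`COC(=O)[CH:4](C(=O)OC)[CH2:1][O:6][CH:5]=[O:7]`

Two ester groups sit on C4, which also carries H4. Next to C4 stands the methylene carbon C1, bonded through O6 to the formyl carbon C5, and C5 carries the double-bonded O7. The reaction as drawn is `COC(=O)[CH:4](C(=O)OC)[CH2:1][O:6][CH:5]=[O:7]>>COC(=O)[C:4](C(=O)OC)=[CH2:1].[O:6]=[CH:5][OH:7]`. As drawn, from left to right, this step is an ester pyrolysis (syn elimination of an acid from a carboxylic or carbonic ester). In this step H4-O7 forms, while H4-C4 and C1-O6 break. The drawing also shows C4-C1 rising to a double bond, O6-C5 rising to a double bond and C5-O7 dropping to a single bond. At the transition state the reacting atoms form a ring of six atoms.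

How high is the saddle point of this rearrangement of bonds? One saddle point can carry several numbers, each of them correct, so two questions come with that one: which kind of energy is meant, and where does the count begin? What follows is electronic energy at ωB97M-V/def2-TZVP on geometries from B3LYP-D3(BJ)/def2-SVP in the gas phase, with each barrier counted from the reactant at its lowest located minimum, wherever nothing else is named. On that footing the saddle point presents a barrier of 40.4 kcal/mol above the reactant at its lowest located minimum, in electronic energy at ωB97M-V/def2-TZVP//B3LYP-D3(BJ)/def2-SVP in the gas phase.

What happens as the bare electronic energy gives way to the other kinds? The zero-point term comes in with a barrier of 37.4 kcal/mol above the reactant at its lowest located minimum, in electronic energy with zero-point energy at ωB97M-V/def2-TZVP//B3LYP-D3(BJ)/def2-SVP in the gas phase. The enthalpy of activation is the enthalpy difference between the transition state and the reactant, the energy of the climb with its vibrational and thermal terms included. For this step the calculation places a barrier of 37.3 kcal/mol above the reactant at its lowest located minimum, in enthalpy at ωB97M-V/def2-TZVP//B3LYP-D3(BJ)/def2-SVP in the gas phase. At B3LYP-D3(BJ)/def2-SVP in the gas phase, enthalpy in place of electronic energy lowers the barrier, counted from the reactant at its lowest located minimum, by 3.1 kcal/mol. Free energy is the next kind, and here the saddle point has a barrier of 37.1 kcal/mol above the reactant at its lowest located minimum, in free energy (harmonic, 1 atm) at ωB97M-V/def2-TZVP//B3LYP-D3(BJ)/def2-SVP in the gas phase. The treatment of the low modes opens another choice, and it brings a barrier of 37.4 kcal/mol above the reactant at its lowest located minimum, in free energy (low modes after Grimme, 1 atm) at ωB97M-V/def2-TZVP//B3LYP-D3(BJ)/def2-SVP in the gas phase. What of the standard state? The harmonic treatment then comes with a barrier of 37.1 kcal/mol above the reactant at its lowest located minimum, in free energy (harmonic, 1 M) at ωB97M-V/def2-TZVP//B3LYP-D3(BJ)/def2-SVP in the gas phase. The treatment of the low modes comes with a barrier of 37.4 kcal/mol above the reactant at its lowest located minimum, in free energy (low modes after Grimme, 1 M) at ωB97M-V/def2-TZVP//B3LYP-D3(BJ)/def2-SVP in the gas phase.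

Where does the count start? The reactant is one molecule, so no pair of partners enters at this end. The path has an end of its own to count from, and that zero carries a barrier of 40.4 kcal/mol above the minimum at the reactant end of the path, in electronic energy at ωB97M-V/def2-TZVP//B3LYP-D3(BJ)/def2-SVP in the gas phase.

Where does the step lead? The path shows a reaction energy of 8.5 kcal/mol between the minima at the two ends of the path, in electronic energy at B3LYP-D3(BJ)/def2-SVP in the gas phase. The step shows a reaction energy of 11.4 kcal/mol between the minima at the two ends of the path, in electronic energy at ωB97M-V/def2-TZVP//B3LYP-D3(BJ)/def2-SVP in the gas phase.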